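`Clc1cccc(/[CH:8]=[CH:3]/[CH2:2][O:4][C:1]#[N:9])c1`

One bond to make, N9-C8, and one bond to break, O4-C2, stand out in the reaction `Clc1cccc(/[CH:8]=[CH:3]/[CH2:2][O:4][C:1]#[N:9])c1>>Clc1cccc([C@@H:8]([N:9]=[C:1]=[O:4])[CH:3]=[CH2:2])c1`. The step drawn here, read from left to right, is a [3,3]-sigmatropic rearrangement of an allylic cyanate or thiocyanate to an isocyanate or isothiocyanate. The reactant `[N:9]#[C:1][O:4][CH2:2]/[CH:3]=[CH:8]/c1cccc(Cl)c1` holds a chain of six reacting atoms, read from end to end as C8, C3, C2, O4, C1 and N9. C8 and C3 share a carbon-carbon double bond, drawn trans, and each of them carries one hydrogen. C8 also bears a benzene ring, a ring of six carbons with a chlorine meta to the position that holds C8. C3 is joined to the methylene carbon C2, which carries two hydrogens. C2 is linked through O4 to the cyano group, in which C1 and N9 share a triple bond. The two ends of the chain, C8 and N9, are not bonded in the reactant, and the new bond N9-C8 joins them. At the saddle point the reacting atoms form a ring of six atoms. O4-C2 breaks, and O4 is then bonded to C1 alone. C1-O4 rises to a double bond, and N9-C1, triple in the reactant, is a double bond in the product. C3-C8 drops to a single bond, and C2-C3 rises to a double bond. In the product `[CH2:2]=[CH:3][C@H:8]([N:9]=[C:1]=[O:4])c1cccc(Cl)c1`, C8 holds four different groups: a hydrogen, the benzene ring, the isocyanate nitrogen N9 and the vinyl group built from C3 and C2. It is a stereocentre, drawn with one configuration. The benzene ring and its chlorine take part in no bond change. Geometries from B3LYP-D3(BJ)/def2-SVP; on them electronic energies in the gas phase, barriers from the reactant at its lowest located minimum. At B3LYP-D3(BJ)/def2-SVP this step's barrier is 13.3 kcal/mol, at B3LYP-D3(BJ)/def2-TZVP 10.9 kcal/mol: a move by -2.4 kcal/mol. Among the 165 steps of its class computed alike the median move is -2.1 kcal/mol; between -2.6 kcal/mol and -0.8 kcal/mol lie eight of ten: this step lies inside that span. Add the class's median to a barrier at B3LYP-D3(BJ)/def2-SVP: in eight of ten or more of these steps the sum lay within 1.3 kcal/mol of the barrier at B3LYP-D3(BJ)/def2-TZVP; on a next step of the class allow for as much. Tried on this step: 11.2 kcal/mol expected, 10.9 kcal/mol found at B3LYP-D3(BJ)/def2-TZVP: off by 0.3 kcal/mol, inside the allowance.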